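The bonds to be made and broken carry their atom labels in the reaction as drawn: `O=c1o[cH:6][cH:3][cH:2][cH:9]1.CCS[CH:7]=[CH2:5]>>CCS[C@@H:7]1[C@H:9]2C(=O)O[C@H:6]([CH:3]=[CH:2]2)[CH2:5]1`. The step drawn here, read from left to right, is a Diels-Alder reaction of a 2-pyrone with an alkene.

On the left stand two molecules. One is a six-membered lactone ring, with a ring oxygen, a carbonyl carbon and four ring carbons that each carry one hydrogen. The other is ethyl vinyl sulfide. In the lactone the ring oxygen is bonded to C6, the chain runs on through C3 and C2 to C9, and C9 is bonded to the carbonyl carbon. In the sulfide, C7 carries the sulfur and one hydrogen, and C5 is the methylene end. Two bonds form: C9-C7 and C6-C5. No bond breaks as drawn. C7-C5 drops to a single bond. C9-C2 and C3-C6 each drop to a single bond. C2-C3 rises to a double bond. On the right stands one molecule, a bridged bicyclic lactone. C9 and C6 are its bridgeheads, each with one hydrogen, and three bridges join them: the carbonyl carbon with the ring oxygen, C2 with C3, and C7 with C5. The sulfur stands on C7, next to C9, and C5 is a ring methylene next to C6. The drawing assigns a configuration at C6, C7 and C9.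

Only the level of the energy changes: the geometries are those of B3LYP-D3(BJ)/def2-SVP; electronic energies in the gas phase are used throughout; a reaction energy is the difference between the separate, relaxed molecules of the two sides. The reaction energy of this step is -15.8 kcal/mol at B3LYP/def2-SVP, -25.5 kcal/mol at B3LYP-D3(BJ)/def2-SVP: the reaction energy shifts by -9.7 kcal/mol. Over 317 counted steps of this class, the shift has a median of -10.4 kcal/mol, eight of ten from -12.2 kcal/mol to -8.8 kcal/mol; this step is among those counted and lies inside that span. As to a further step of the class, the reaction energy at B3LYP-D3(BJ)/def2-SVP is estimated as the one at B3LYP/def2-SVP less 10.4 kcal/mol; the margin is 1.8 kcal/mol (how far the span above reaches from its median); the margin is on the shift between the two levels alone, not on how accurate either level is. On this step: -15.8 kcal/mol less 10.4 kcal/mol gives -26.2 kcal/mol; the calculation at B3LYP-D3(BJ)/def2-SVP has -25.5 kcal/mol; the difference, 0.7 kcal/mol, is inside the margin.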